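`O=c1o[cH:1][cH:4][cH:9][cH:6]1.C[C:8](c1ccc(F)cc1)=[CH2:7]`

The ring partner has its oxygen bonded to C1 and its carbonyl carbon bonded to C6, and the alkene partner has a methyl group and a fluorophenyl group on C8 and two hydrogens on C7: `O=c1o[cH:1][cH:4][cH:9][cH:6]1.C[C:8](c1ccc(F)cc1)=[CH2:7]>>C[C@@:8]1(c2ccc(F)cc2)[C@H:1]2OC(=O)[C@H:6]([CH:9]=[CH:4]2)[CH2:7]1`. The ring is a six-membered lactone, and C1, C4, C9 and C6 are its four carbons that each carry one hydrogen. Written with localised bonds, C4-C1 and C6-C9 are the double bonds of the ring and C9-C4 is the single bond between them. C1 and C6 are thus the two ends of that four-carbon run, and C7-C8 is the double bond of the other partner.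

The product tells me which ends meet. C1-C8 forms, joining the carbon with the methyl and fluorophenyl groups to the ring carbon that holds the oxygen. C6-C7 forms, joining the methylene end to the ring carbon beside the carbonyl carbon. So two bonds form, and nothing breaks as drawn. In the old ring, C9-C4 rises to a double bond, and C4-C1 and C6-C9 each drop to a single bond. C7-C8 drops to a single bond as well.

What comes out is a bicycle with C1 and C6 as the bridgeheads. Three two-atom links join them: C4 and C9 with their double bond, C7 and C8, and the ring oxygen with the carbonyl carbon. The ester group survives as one of those links. The part I care about when planning a route is C8, which ends up with four carbon neighbours: the methyl carbon, one carbon of the fluorophenyl ring, C7 and C1.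

Each number in a solvent rests on single points at the gas-phase geometries, in electronic energy at B3LYP-D3(BJ)/def2-SVP, and is set against the gas phase; the barrier is counted from the complex of the two partners; up to 0.5 kcal/mol counts as about the same. For this step the calculation finds a barrier of 26.0 kcal/mol in the gas phase. In acetonitrile the conductor-like model lowers the barrier by 1.0 kcal/mol and SMD lowers it by 1.3 kcal/mol. In toluene the conductor-like model lowers the barrier by 0.6 kcal/mol and SMD lowers it by 1.0 kcal/mol. Acetonitrile and toluene leave the barrier about where the other does, 0.4 kcal/mol apart, both in the conductor-like model. By charge is meant the IAO charge. The labelled atoms are the ring carbons C1, C4, C9 and C6 and the alkene carbons C7 and C8, and at them C6-C7 and C1-C8 form, C9-C4 rises to a double bond, and C6-C9, C4-C1 and C7-C8 drop to single bonds. The labelled atoms bear 0.11 e less charge, whatever its sign, at the transition state than at the reactant end of the path. Of every 100 steps computed alike whose labelled atoms bear over 0.10 e less charge, signs aside, at the transition state, acetonitrile in the conductor-like model lowers the barrier in 30, leaves it about the same in 35 and raises it in 35: this step is one of the 30 with the lower barrier; in SMD acetonitrile lowers this step's barrier.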